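What barrier does this step have at each level of theory I try?

Take the step `C[C:6](=[CH2:4])[CH:8]=[O:7].C/[CH:1]=[CH:5]/C>>C[C:6]1=[CH:8][O:7][C@@H:5](C)[C@H:1](C)[CH2:4]1`: C4-C1 and O7-C5 are the two bonds that have to form. The step drawn here, read from left to right, is a hetero-Diels-Alder reaction of a heterodiene with an alkene. Follow the drawing from left to right. C1-C5 drops to a single bond, C4-C6 drops to a single bond, and C8-O7 drops to a single bond, while C6-C8 rises to a double bond. The product has a six-membered ring made of C1, C5, O7, C8, C6 and C4. At the saddle point, the reacting atoms form a ring of six atoms.

The saddle point and the minima on both sides were optimised at B3LYP-D3(BJ)/def2-SVP, and each other level is a single-point energy on those structures. That leaves three questions. How high is the barrier at the level of the optimisation? What part does the dispersion term play in it? How far from that value does each other level land?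

The setting, unless another is named: electronic energy, B3LYP-D3(BJ)/def2-SVP, the gas phase, with a barrier measured from the separated molecules. For the level of the optimisation, the calculation gives a 20.7 kcal/mol barrier in electronic energy above the separated molecules at B3LYP-D3(BJ)/def2-SVP in the gas phase. Beside it stands a -30.0 kcal/mol reaction energy in electronic energy between the separate, relaxed molecules of the two sides at B3LYP-D3(BJ)/def2-SVP in the gas phase.

Now take away the dispersion term, which leaves B3LYP/def2-SVP. Here the step has a 28.9 kcal/mol barrier in electronic energy above the separated molecules at B3LYP/def2-SVP//B3LYP-D3(BJ)/def2-SVP in the gas phase. The two sides are separated by a -23.0 kcal/mol reaction energy in electronic energy between the separate, relaxed molecules of the two sides at B3LYP/def2-SVP//B3LYP-D3(BJ)/def2-SVP in the gas phase. At B3LYP-D3(BJ)/def2-SVP, in electronic energy, the D3(BJ) dispersion term lowers the barrier, counted from the separated molecules, by 8.2 kcal/mol.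

The next level on the same structures is PBE0-D3(BJ)/def2-TZVP, with another functional and another basis set. Its answer for the step is a 21.5 kcal/mol barrier in electronic energy above the separated molecules at PBE0-D3(BJ)/def2-TZVP//B3LYP-D3(BJ)/def2-SVP in the gas phase. For the overall reaction we get a -33.4 kcal/mol reaction energy in electronic energy between the separate, relaxed molecules of the two sides at PBE0-D3(BJ)/def2-TZVP//B3LYP-D3(BJ)/def2-SVP in the gas phase. Set against the starting level, going from B3LYP-D3(BJ)/def2-SVP to PBE0-D3(BJ)/def2-TZVP//B3LYP-D3(BJ)/def2-SVP, in electronic energy in the gas phase, moves the barrier, counted from the separated molecules, by 0.8 kcal/mol: the two values count as about the same.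

Then comes a third functional on the original basis set, ωB97X-D/def2-SVP. The step now has a 24.2 kcal/mol barrier in electronic energy above the separated molecules at ωB97X-D/def2-SVP//B3LYP-D3(BJ)/def2-SVP in the gas phase. The overall reaction comes with a -35.6 kcal/mol reaction energy in electronic energy between the separate, relaxed molecules of the two sides at ωB97X-D/def2-SVP//B3LYP-D3(BJ)/def2-SVP in the gas phase. Set against the starting level once more, going from B3LYP-D3(BJ)/def2-SVP to ωB97X-D/def2-SVP//B3LYP-D3(BJ)/def2-SVP, in electronic energy in the gas phase, raises the barrier, counted from the separated molecules, by 3.5 kcal/mol.

Last, keep that functional and change the basis set: the calculation yields a 26.2 kcal/mol barrier in electronic energy above the separated molecules at ωB97X-D/6-311+G(d,p)//B3LYP-D3(BJ)/def2-SVP in the gas phase. The overall reaction has a -30.0 kcal/mol reaction energy in electronic energy between the separate, relaxed molecules of the two sides at ωB97X-D/6-311+G(d,p)//B3LYP-D3(BJ)/def2-SVP in the gas phase. For this final level, going from B3LYP-D3(BJ)/def2-SVP to ωB97X-D/6-311+G(d,p)//B3LYP-D3(BJ)/def2-SVP, in electronic energy in the gas phase, raises the barrier, counted from the separated molecules, by 5.5 kcal/mol.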